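`C[c:3]1[n:8][n:2](-c2ccc(C#N)cc2)[c:5](=O)[o:7]1`

The bonds C3-O7 and N2-C5 have to break in `C[c:3]1[n:8][n:2](-c2ccc(C#N)cc2)[c:5](=O)[o:7]1>>C[C:3]#[N+:8][N-:2]c1ccc(C#N)cc1.O=[C:5]=[O:7]`. As drawn, from left to right, this step is a loss of carbon dioxide from a 1,3,4-oxadiazol-2(3H)-one to a nitrile imine. The reactant, `C[c:3]1[n:8][n:2](-c2ccc(C#N)cc2)[c:5](=O)[o:7]1`, is a neutral molecule built on one five-membered ring that carries three substituents: a methyl group, an exocyclic carbonyl oxygen and a para-cyanophenyl group. In this ring, C3 has three neighbours: the methyl carbon, N8 and O7. N2 also has three neighbours: N8, C5 and the ipso carbon of the aryl ring, whose cyano group stands para to that point of attachment. C5 is the carbonyl carbon, bonded to N2, O7 and the unlabelled carbonyl oxygen. O7 is the ring oxygen, bridging C3 and C5. The right side of the step holds two separate molecules. One of them is carbon dioxide, `O=[C:5]=[O:7]`, in which C5 has just two neighbours, O7 and the unlabelled oxygen, with a double bond to each; C5-O7 rises to a double bond. O7 has C5 as its sole neighbour. The other molecule is the nitrile imine `C[C:3]#[N+:8][N-:2]c1ccc(C#N)cc1`, an open chain in which the methyl carbon is attached to C3, C3 to N8, and N8 to N2. C3-N8 is drawn there as a triple bond. N8 bears a formal positive charge and N2 a formal negative charge, and N2 has two neighbours, N8 and the aryl carbon. All energies are electronic energies in the gas phase; both levels are run on one set of geometries, from B3LYP-D3(BJ)/def2-SVP; each reaction energy is taken between the separate, relaxed molecules of the two sides. This step's reaction energy is 38.1 kcal/mol at B3LYP/def2-SVP and 42.9 kcal/mol at B3LYP-D3(BJ)/def2-SVP: the reaction energy shifts by +4.8 kcal/mol. In this class, with 111 steps counted, the shift has its median at +4.6 kcal/mol; +3.9 kcal/mol to +5.1 kcal/mol holds eight of ten; among those counted, this step lies inside that span. Given a further step of the class, the reaction energy at B3LYP-D3(BJ)/def2-SVP is estimated as the one at B3LYP/def2-SVP plus 4.6 kcal/mol, usually to within 0.7 kcal/mol, that span's farthest reach from its median; such a margin covers the move from one level to the other and says nothing of the error left at the second. Worked on this step, 38.1 kcal/mol plus 4.6 kcal/mol makes 42.7 kcal/mol, against 42.9 kcal/mol at B3LYP-D3(BJ)/def2-SVP, a gap of 0.2 kcal/mol, inside the margin.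

How often such an estimate holds was counted on some computed cases of the class; for further cases it may hold less often.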